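On seeing `CC[CH:4]=[N+:2]=[N-:3].C[C:5]#[C:6]CC#N>>CC[C@H:4]1[N:2]=[N:3][C:6](CC#N)=[C:5]1C`, the forecaster thought of the diazo carbon as the end that would attack the alkyne.

The step drawn here, read from left to right, is a 1,3-dipolar cycloaddition of a diazo compound to an alkyne.

Partner A is `CC[CH:4]=[N+:2]=[N-:3]`, which bears N2, N3 and C4, and partner B is `C[C:5]#[C:6]CC#N`, which bears C5 and C6. Two bonds form, C4-C5 and N3-C6, and a five-membered ring closes. That ring holds C4, N2, N3, C6 and C5. C4 carries the ethyl group, C5 the methyl group and C6 the methylene that bears the cyano group.

How high should the barrier be? The forecaster judged that the alkyne would be only weakly activated. It reasoned that the cyano group stood one carbon away from the triple bond and could exert only a mild inductive pull. The forecaster expected the groups on both alkyne carbons and the ethyl group on C4 to add to the cost of the climb. From these two points the forecaster inferred a figure for the barrier.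

What should the saddle point look like? The forecaster assumed that a diazo compound attacking through carbon would build C4-C5 ahead of N3-C6. It guessed a distance for each bond, with the carbon-carbon one the shorter. It expected both distances to lie outside bonding range and the alkyne to bend only slightly. The forecaster concluded that the transition state would be early.

How high is the climb in the calculation? For the energies that come next, what follows is electronic energy at ωB97M-V/def2-TZVP on geometries from B3LYP-D3(BJ)/def2-SVP in the gas phase, with each barrier counted from the separated molecules, wherever nothing else is named. Keeping the structures of the saddle point and of the minima on both sides as B3LYP-D3(BJ)/def2-SVP gave them, the barrier in electronic energy above the separated molecules in the gas phase is 11.2 kcal/mol at B3LYP-D3(BJ)/def2-SVP, 9.7 kcal/mol at B3LYP-D3(BJ)/6-31G(d), 10.8 kcal/mol at PBE0-D3(BJ)/def2-SVP, 12.4 kcal/mol at PBE0-D3(BJ)/def2-TZVP and 14.4 kcal/mol at ωB97M-V/def2-TZVP. The blind forecast of 17.0 kcal/mol for the barrier in electronic energy above the separated molecules at ωB97M-V/def2-TZVP//B3LYP-D3(BJ)/def2-SVP in the gas phase proved 2.6 kcal/mol too high.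

What do the partners pay on the way up? Each of them is deformed at the saddle point. The electronic distortion energy of partner A at B3LYP-D3(BJ)/def2-SVP in the gas phase, 15.0 kcal/mol, is larger than that of partner B, 10.8 kcal/mol. Set against these costs stands an electronic interaction energy of -14.7 kcal/mol between the two distorted partners at the transition state at B3LYP-D3(BJ)/def2-SVP in the gas phase.

What do the surroundings do to this barrier? At B3LYP-D3(BJ)/def2-SVP, in electronic energy, a conductor-like polarizable continuum model of toluene in place of the gas phase moves the barrier, counted from the separated molecules, by 0.8 kcal/mol: the two values count as about the same. At B3LYP-D3(BJ)/def2-SVP, in electronic energy, the SMD (solvation model based on density) continuum model of acetonitrile in place of the gas phase raises the barrier, counted from the separated molecules, by 1.4 kcal/mol.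

And the whole step, from the two partners to the ring? Here the calculation arrives at a -60.6 kcal/mol reaction energy at ωB97M-V/def2-TZVP//B3LYP-D3(BJ)/def2-SVP in the gas phase, in electronic energy, between the separate, relaxed molecules of the two sides.

Does anything interrupt the path between its two ends? The path has a single stage, and its saddle point carries a single imaginary frequency of 414i cm-1.

How long are the new bonds at that point? The optimised structure has C4-C5 measuring 2.29 Å at the transition state. The forecast of 2.22 Å for C4-C5 proved 0.07 Å too short, which counts as a hit. For the other new bond the structure shows N3-C6 measuring 2.33 Å. The forecast of 2.56 Å for N3-C6 proved 0.23 Å too long. The closed ring then has C4-C5 measuring 1.50 Å at the product end of the path and N3-C6 measuring 1.43 Å.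

How far have the bonds come at the saddle point? Bond orders are Wiberg bond orders in the IAO basis and charges are IAO charges, at B3LYP-D3(BJ)/def2-SVP. The two new bonds stand at a bond order of 0.28 for C4-C5 at the transition state and a bond order of 0.23 for N3-C6. Inside the partners, the structure has a bond order of 1.32 for C4-N2, a bond order of 2.51 for C5-C6 and a bond order of 2.28 for N2-N3. C4-C5 has covered 28% of the way to its product bond order. N3-C6 has covered 21% of the way to its product bond order. The two forming bonds have made 25% of their change in bond order on average, and the structure has a synchronicity of 0.86 at the transition state. The blind forecast that the transition state would be early holds: the saddle point is early.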